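In `c1coc(/[CH:8]=[CH:7]/[CH:1]=[CH2:6])c1.CO/[CH:3]=[CH:9]/C#N>>CO[C@H:3]1[C@H:8](c2ccco2)[CH:7]=[CH:1][CH2:6][C@@H:9]1C#N`, the furan ring sits on C8, the end of the chain C8, C7, C1, C6 that carries a substituent, while C6 is an unsubstituted methylene end. On the other partner, C3 bears the methoxy group and C9 the cyano group. C6-C9 and C8-C3 are the two new bonds, and they close a six-membered carbon ring. C7-C8, C6-C1 and C9-C3 each drop to a single bond, and C1-C7 rises to a double bond. The step drawn here, read from left to right, is a Diels-Alder reaction. The saddle point of this step is endo, with the cyano group as reference.

How high is the barrier of this step? And what becomes of that height when the kind of energy changes, or the point from which it is counted? One saddle point carries several correct numbers. Each needs its convention.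

The setting, unless another is named: electronic energy, ωB97M-V/def2-TZVP//B3LYP-D3(BJ)/def2-SVP, the gas phase, with a barrier measured from the separated molecules. Starting from the bare electronic energy, the step faces a barrier of 27.2 kcal/mol in electronic energy above the separated molecules at ωB97M-V/def2-TZVP//B3LYP-D3(BJ)/def2-SVP in the gas phase. Zero-point energy brings the next figure, a barrier of 28.5 kcal/mol in electronic energy with zero-point energy above the separated molecules at ωB97M-V/def2-TZVP//B3LYP-D3(BJ)/def2-SVP in the gas phase. Enthalpy comes next, with a barrier of 27.7 kcal/mol in enthalpy above the separated molecules at ωB97M-V/def2-TZVP//B3LYP-D3(BJ)/def2-SVP in the gas phase. The free energy of activation is the free-energy difference between the saddle point and the starting state, the quantity that stands in the exponent of transition-state rate theory. In these terms the step has a barrier of 41.8 kcal/mol in free energy (harmonic, 1 atm) above the separated molecules at ωB97M-V/def2-TZVP//B3LYP-D3(BJ)/def2-SVP in the gas phase. With the low modes treated after Grimme, the figure becomes a barrier of 42.7 kcal/mol in free energy (low modes after Grimme, 1 atm) above the separated molecules at ωB97M-V/def2-TZVP//B3LYP-D3(BJ)/def2-SVP in the gas phase. A change of standard state brings a barrier of 39.9 kcal/mol in free energy (harmonic, 1 M) above the separated molecules at ωB97M-V/def2-TZVP//B3LYP-D3(BJ)/def2-SVP in the gas phase, and the low-mode treatment in that state brings a barrier of 40.8 kcal/mol in free energy (low modes after Grimme, 1 M) above the separated molecules at ωB97M-V/def2-TZVP//B3LYP-D3(BJ)/def2-SVP in the gas phase.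

Each of these figures starts from the separated molecules. The two partners also form a complex, and this minimum is a starting point of its own. That zero brings a barrier of 28.8 kcal/mol in electronic energy above the complex of the two partners at ωB97M-V/def2-TZVP//B3LYP-D3(BJ)/def2-SVP in the gas phase. In free energy, the same zero brings a barrier of 33.5 kcal/mol in free energy (harmonic, 1 atm) above the complex of the two partners at ωB97M-V/def2-TZVP//B3LYP-D3(BJ)/def2-SVP in the gas phase. How far apart do the two zeros lie? Counted from the complex of the two partners the barrier in electronic energy at B3LYP-D3(BJ)/def2-SVP in the gas phase is 2.8 kcal/mol higher than counted from the separated molecules. Keep basis-set superposition in mind: with a double-zeta basis, partners that sit close use each other's basis functions, so the complex and the saddle point both come out a few kcal/mol too low relative to the separated molecules.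

Where does the step lead? The step has a -19.6 kcal/mol reaction energy in electronic energy between the minima at the two ends of the path at B3LYP-D3(BJ)/def2-SVP in the gas phase. The step also has a -27.2 kcal/mol reaction energy in electronic energy between the minima at the two ends of the path at ωB97M-V/def2-TZVP//B3LYP-D3(BJ)/def2-SVP in the gas phase.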